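`C/[N:9]=[N+:5](\C)[N-:3]C(=O)C(F)(F)F.COC(=O)[CH:7]=[CH2:4]`

A trifluoroacetyl group sits on N3 and a methyl ester group on C7 in the reaction as drawn: `C/[N:9]=[N+:5](\C)[N-:3]C(=O)C(F)(F)F.COC(=O)[CH:7]=[CH2:4]>>COC(=O)[C@@H:7]1[N:9](C)[N:5](C)[N:3](C(=O)C(F)(F)F)[CH2:4]1`. As drawn, from left to right, this step is a 1,3-dipolar cycloaddition of an azimine to an alkene.

What does the azimine bring? In `C/[N:9]=[N+:5](\C)[N-:3]C(=O)C(F)(F)F` a chain of three nitrogen atoms runs N9, N5, N3. N9 bears a methyl group and is joined to N5 by a double bond. N5 bears another methyl group and the formal positive charge. N3 bears the formal negative charge and the acyl group, whose carbonyl carbon carries the trifluoromethyl group.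

What does the alkene bring? In `COC(=O)[CH:7]=[CH2:4]` the double bond joins C7 and C4. C7 carries one hydrogen and the carbonyl carbon of the ester group, whose single-bonded oxygen bears a methyl group. C4 is a methylene end with two hydrogens and no other group.

Which atoms link up? The two ends of the nitrogen chain meet the two alkene carbons. N9-C7 forms, joining the methyl-bearing end of the chain to the ester-bearing carbon. N3-C4 forms, joining the acylated end to the methylene end. The N9-N5 double bond drops to a single bond, and the C7-C4 double bond drops to a single bond.

What is new in the product? The product `COC(=O)[C@H:7]1[CH2:4][N:3](C(=O)C(F)(F)F)[N:5](C)[N:9]1C` carries a five-membered ring of three nitrogen atoms and two carbon atoms. Both formal charges are gone. N9 now bears C7 as a new neighbour, N3 bears C4, and C7 is a stereocentre that holds the ester group.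

Counted from the complex of the two partners: electronic energies, gas phase, geometries from B3LYP-D3(BJ)/def2-SVP throughout. The barriers here count from the complex to which the two molecules first bind: at B3LYP-D3(BJ)/def2-SVP it lies 12.4 kcal/mol below them, and from them the barrier would read -3.3 kcal/mol, a negative number. One caution: in a basis of this size each partner borrows the other's basis functions once the two are close, which lowers the complex and the transition state by a few kcal/mol against the separated molecules (basis-set superposition).

Between B3LYP-D3(BJ)/def2-SVP and B3LYP-D3(BJ)/def2-TZVP this step's barrier moves by +3.9 kcal/mol: from 9.1 kcal/mol to 13.0 kcal/mol. Its class, 186 steps computed alike, has a median of +2.9 kcal/mol for that change, with eight of ten from +2.0 kcal/mol to +3.9 kcal/mol: this step lies at the upper edge of that span. In eight of ten or more of these steps the class's median, added to the barrier at B3LYP-D3(BJ)/def2-SVP, gave the barrier at B3LYP-D3(BJ)/def2-TZVP to within 1.0 kcal/mol: on a next step of the class computed alike allow for that much. This step's own sum, 12.0 kcal/mol, misses its barrier at B3LYP-D3(BJ)/def2-TZVP by 1.0 kcal/mol: within the allowance; with nothing added the two barriers lie 3.9 kcal/mol apart; this step is itself among the 186 steps counted.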